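In the labelled reaction `CC(=O)O[C:6]1=[CH:5][C@:1](C)([C:8](C)=O)[CH:2]=[CH:4]1>>CC(=O)O[C:6]1=[CH:4][CH:2]=[C:1](C)[C@H:5]1[C:8](C)=O`, C8-C5 has to form and C8-C1 has to break. As drawn, from left to right, this step is a [1,5]-sigmatropic shift of an acyl group around a cyclopentadiene ring. The reactant `CC(=O)O[C:6]1=[CH:5][C@:1](C)([C:8](C)=O)[CH:2]=[CH:4]1` has a cyclopentadiene ring of five carbons, running C1, C2, C4, C6, C5 and back to C1, with two ring double bonds, C4-C2 and C5-C6, joined through the ring single bond C6-C4. C1 is the one saturated ring atom and a stereocentre. Beyond its ring neighbours C2 and C5, it bears a methyl group and an acetyl group. The acetyl group is attached through its carbonyl carbon, C8, which also bears a methyl group and the carbonyl oxygen. C6 bears an acetoxy group, attached through the single-bonded oxygen of the ester, and has no hydrogen. C2, C4 and C5 bear one hydrogen each. Neither structure carries a formal charge. C1 and C5 are directly bonded ring atoms, so the two bonds at C8 concern adjacent positions of the ring. The bonding around the ring changes as well. C1-C2 rises to a double bond and C6-C4 rises to a double bond, while C5-C6 drops to a single bond and C4-C2 drops to a single bond. The product `CC(=O)O[C:6]1=[CH:4][CH:2]=[C:1](C)[C@H:5]1[C:8](C)=O` is again a cyclopentadiene, with its new double bonds between C1 and C2 and between C6 and C4. C5 is now its saturated ring atom and its stereocentre, bearing one hydrogen and the acetyl group, and C1 is a double-bonded ring carbon that bears the methyl group alone. The acetoxy group stands on C6 in both structures. Both barriers count from the reactant at its lowest located minimum, at B3LYP-D3(BJ)/def2-SVP, with geometries and harmonic frequencies of that level, as an ideal gas at 298.15 K and 1 atm; in this class one molecule passes through the saddle point. From electronic to Gibbs free energy a barrier adds three changes: zero-point energy, thermal enthalpy, and entropy times minus the temperature. This reaction's barrier: 26.1 kcal/mol in electronic energy, 25.0 kcal/mol in free energy; the correction is -1.1 kcal/mol. In the 145 reactions counted for this class the median correction is -0.6 kcal/mol, four in five from -1.4 kcal/mol to +0.1 kcal/mol; here it lies inside that range. A margin of 0.8 kcal/mol around the electronic barrier less 0.6 kcal/mol took in at least four in five of these reactions: keep it for a further reaction. 26.1 kcal/mol less 0.6 kcal/mol leaves 25.5 kcal/mol; computed: 25.0 kcal/mol; the gap, 0.5 kcal/mol, lies inside the margin.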